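The structures on the page are `C[N:2]([C:4](=O)O)[CH:1](C)[NH2:5]>>C/[N:2]=[CH:1]\C.O=[C:4](O)[NH2:5]`. To the forecaster this looked like one concerted event: a carbonyl carbon passing from one nitrogen to the other while the carbon between them collapsed to an imine.

Which bonds are at stake? The drawing settles that. C1 carries a methyl group, N2 and the amino nitrogen N5. N2 carries a methyl group and C4, and C4 carries the carbonyl oxygen and a hydroxyl group. C4-N5 forms, N2-C4 breaks and C1-N5 breaks, while C1-N2 rises to a double bond. C1, N2, C4 and N5 make up a ring of four atoms at the transition state.

How high should such a step be? The forecaster pictured N5 attacking C4 with its lone pair, and it reasoned that the lone pair released on N2 would push into C1 to expel N5. The forecaster reasoned that cyclic electron flow through so small a ring should push the barrier up. The forecaster argued that the driving force toward the two products should hold the barrier down. The good nucleophilicity of the primary amine should help too, and so should the leaving ability of a nitrogen gaining double-bond character.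

What should the saddle point look like? The forecaster expected N2-C4 to lengthen as C4 took on tetrahedral character. The forecaster expected C1-N5 to be the longer of the two breaking bonds, since double-bond character building at C1 should let it stretch readily. The forecaster pictured bond making and bond breaking as equally advanced at the transition state, which would place it in the middle of the path.

What does the calculation make of the step? The path has a single stage, and the saddle point carries a single imaginary frequency of 534i cm-1.

Now the height of the climb. Unless something else is named, an energy here is an electronic energy at M06-2X/def2-TZVP on geometries from B3LYP-D3(BJ)/def2-SVP in the gas phase, and a barrier is counted from the minimum at the reactant end of the path. In the calculation, with the saddle point and the minima on both sides kept as optimised at B3LYP-D3(BJ)/def2-SVP, the barrier in electronic energy above the minimum at the reactant end of the path in the gas phase comes to 66.7 kcal/mol at B3LYP-D3(BJ)/def2-SVP, 66.8 kcal/mol at ωB97M-V/def2-TZVP and 68.2 kcal/mol at M06-2X/def2-TZVP. The blind forecast of 34.0 kcal/mol for the barrier in electronic energy above the minimum at the reactant end of the path at M06-2X/def2-TZVP//B3LYP-D3(BJ)/def2-SVP in the gas phase lies 34.2 kcal/mol under the calculated value.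

What separates the two ends? The balance of the step is a reaction energy of 5.7 kcal/mol in electronic energy between the minima at the two ends of the path at M06-2X/def2-TZVP//B3LYP-D3(BJ)/def2-SVP in the gas phase. The step is uphill by this measure, so the forecaster's guess of a driving force toward the two products does not hold at this level.

Next come the breaking bonds, beginning with the one at C4. The optimised structures have N2-C4 at 1.36 Å at the reactant end of the path and N2-C4 at 1.72 Å at the transition state. The forecast of 1.80 Å for N2-C4 is 0.08 Å longer than the calculated value and counts as a hit.

The bond to the amino nitrogen comes next, and the computed geometry has C1-N5 at 1.46 Å at the reactant end of the path and C1-N5 at 1.92 Å at the transition state. For this bond at C1, the forecast of 1.95 Å for C1-N5 is 0.03 Å longer than the calculated value and counts as a hit.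

The new bond remains. Its geometry runs through C4-N5 at 1.58 Å and C4-N5 at 1.37 Å at the product end of the path.

What moves in the imaginary mode? C1-N5 makes up 68% of the stretching of the three forming and breaking bonds in the imaginary mode, while N2-C4 makes up 24% of the stretching of the three forming and breaking bonds in the imaginary mode, and C4-N5 makes up 8% of the stretching of the three forming and breaking bonds in the imaginary mode.

Where does the charge sit on the two nitrogens? That question and the next need a definition. The bond orders are of Wiberg's kind, in the IAO basis and the charges are IAO charges, at B3LYP-D3(BJ)/def2-SVP. The amino nitrogen appears as N5 with a charge of -0.56 e at the reactant end of the path and N5 with a charge of -0.46 e at the transition state. The other nitrogen appears as N2 with a charge of -0.20 e at the reactant end of the path and N2 with a charge of -0.29 e at the transition state.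

How far have the bonds come at the saddle point? The structure there shows a bond order of 0.76 for C4-N5, a bond order of 0.58 for N2-C4 and a bond order of 0.48 for C1-N5. Alongside them stands a bond order of 1.35 for C1-N2. The bond order of N2-C4 at the transition state, 0.58, is larger than that of C1-N5, 0.48. Counted as progress, C4-N5 has covered 65% of the way to its product bond order at the transition state, N2-C4 has covered 51% of the way to its product bond order, and C1-N5 has covered 53% of the way to its product bond order. The three forming and breaking bonds have made 56% of their change in bond order on average, with a synchronicity of 0.92 at the transition state.

As to where the saddle point sits on the path, the blind forecast that the transition state would be central holds: the transition state is central.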